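`Cl[C:4]#[N+:5][O-:7].CC(C)N(C)[C:6]#[N:9]`

Which bonds have to be made and broken in this step, and between which of the labelled atoms C4, N5, C6, O7 and N9? Here it is as drawn: `Cl[C:4]#[N+:5][O-:7].CC(C)N(C)[C:6]#[N:9]>>CC(C)N(C)[c:6]1[o:7][n:5][c:4](Cl)[n:9]1`. The step drawn here, read from left to right, is a 1,3-dipolar cycloaddition of a nitrile oxide to a cyano group.

What do you have on the left? One molecule, `[O-:7][N+:5]#[C:4]Cl`, is the nitrile oxide: C4 carries a chlorine and is triply bonded to N5, and N5 is bonded to O7, with a formal plus charge on N5 and a formal minus charge on O7. The other, `CC(C)N(C)[C:6]#[N:9]`, holds the cyano group, with C6 triply bonded to N9, and C6 carries an amino nitrogen that bears a methyl and an isopropyl group. What stands on the right? A single molecule, `CC(C)N(C)[c:6]1[n:9][c:4](Cl)[n:5][o:7]1`, with a five-membered ring made of O7, N5, C4, N9 and C6, and with no formal charges. Which bonds are new? You have two: C4-N9 joins the carbon of the nitrile oxide to the nitrogen of the cyano group, and O7-C6 joins the oxygen of the nitrile oxide to the carbon of the cyano group. And which are gone? No connection between two atoms is gone; one bond out of each triple bond is. C4-N5 is drawn triple on the left and double on the right, and N9-C6 is drawn the same way.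

Both reaction energies are taken between the separate, relaxed molecules of the two sides, the reactant side's energy being taken off the product side's; in this class two molecules become one; the level is B3LYP-D3(BJ)/def2-SVP in the gas phase, for geometries and harmonic frequencies too; 298.15 K, every species an ideal gas at 1 atm. The electronic reaction energy of this step, -72.9 kcal/mol, becomes -54.4 kcal/mol in free energy: the correction amounts to +18.5 kcal/mol. By itself the entropy term is +16.0 kcal/mol: of two molecules' translation and rotation only one molecule's is left in the product; beside the entropy term stands +2.5 kcal/mol of zero-point energy and thermal enthalpy. Over all 22,021 computed steps in which two molecules become one, whatever their class, none larger than 28 non-hydrogen atoms, the correction has a median of +18.1 kcal/mol, and four in five lie between +16.1 kcal/mol and +19.7 kcal/mol; without a class to go by, the estimate is the electronic reaction energy plus 18.1 kcal/mol, give or take 2.0 kcal/mol. That margin comes from the classes counted, most of them cycloadditions, and does not hold for every class: many steps that join two molecules add only about 15 kcal/mol. For the 66 steps counted in this class alone the correction has a median of +17.4 kcal/mol and spans +16.2 kcal/mol to +18.4 kcal/mol in four cases of five; this step's own correction lies over that range. To estimate the reaction energy in free energy of a further step of this class, add 17.4 kcal/mol to its electronic reaction energy and allow 1.2 kcal/mol (how far that range reaches from its median); the two margins come from how far the corrections scatter; the error of the level itself is in neither. On this step the coarser rule gives -54.8 kcal/mol against -54.4 kcal/mol computed: 0.4 kcal/mol apart, inside the coarser rule's margin of 2.0 kcal/mol. The class's rule yields -72.9 kcal/mol plus 17.4 kcal/mol, that is -55.5 kcal/mol, and leaves 1.1 kcal/mol to the computed -54.4 kcal/mol: inside the class's margin of 1.2 kcal/mol; here the coarser rule comes nearer; since the class's margin is the longer side of the class's range, a step beyond the end nearer the median can still lie inside that margin.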